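`COC(OC)[C@@H:9]1[C:5](=O)[C:4](C)=[C:1]1C`

The reactant holds a four-membered ring. C9 bears one hydrogen and the dimethoxymethyl group, and its ring neighbours are the carbonyl carbon C5 and the methyl-bearing C1. C4 bears the second methyl group and is joined to C1 by the ring's double bond. The step as drawn is `COC(OC)[C@@H:9]1[C:5](=O)[C:4](C)=[C:1]1C>>COC(OC)/[CH:9]=[C:1](\C)[C:4](C)=[C:5]=O`.

As drawn, from left to right, this step is an electrocyclic ring opening of a cyclobutenone to a vinylketene.

Which bonds change? The two drawings settle this. C5-C9 breaks, so the ring opens. C1-C9 rises to a double bond, C4-C1 drops to a single bond, and C5-C4 rises to a double bond.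

How high is the saddle point on this path, and how many numbers can carry the name of its barrier? Each kind of energy has to be taken in turn, beginning with the bare electronic energy. Unless something else is named, an energy here is an electronic energy at ωB97M-V/def2-TZVP on geometries from B3LYP-D3(BJ)/def2-SVP in the gas phase, and a barrier is counted from the reactant at its lowest located minimum. For this ring opening, the calculation finds a barrier of 29.9 kcal/mol above the reactant at its lowest located minimum, in electronic energy at ωB97M-V/def2-TZVP//B3LYP-D3(BJ)/def2-SVP in the gas phase.

What does the zero-point energy do to that figure? The corrected count comes to a barrier of 28.2 kcal/mol above the reactant at its lowest located minimum, in electronic energy with zero-point energy at ωB97M-V/def2-TZVP//B3LYP-D3(BJ)/def2-SVP in the gas phase. Beside that figure stands the comparison on the geometry level: at B3LYP-D3(BJ)/def2-SVP in the gas phase, electronic energy with zero-point energy in place of electronic energy lowers the barrier, counted from the reactant at its lowest located minimum, by 1.7 kcal/mol.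

Where does enthalpy place the same saddle point? This step has a barrier of 28.3 kcal/mol above the reactant at its lowest located minimum, in enthalpy at ωB97M-V/def2-TZVP//B3LYP-D3(BJ)/def2-SVP in the gas phase. The matching comparison runs as follows: at B3LYP-D3(BJ)/def2-SVP in the gas phase, enthalpy in place of electronic energy lowers the barrier, counted from the reactant at its lowest located minimum, by 1.6 kcal/mol.

And free energy, with every mode harmonic? The ring opening shows a barrier of 28.0 kcal/mol above the reactant at its lowest located minimum, in free energy (harmonic, 1 atm) at ωB97M-V/def2-TZVP//B3LYP-D3(BJ)/def2-SVP in the gas phase. On the geometry level, at B3LYP-D3(BJ)/def2-SVP in the gas phase, free energy (harmonic, 1 atm) in place of electronic energy lowers the barrier, counted from the reactant at its lowest located minimum, by 1.9 kcal/mol.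

What happens when the low modes get their own treatment? The computed figure becomes a barrier of 28.1 kcal/mol above the reactant at its lowest located minimum, in free energy (low modes after Grimme, 1 atm) at ωB97M-V/def2-TZVP//B3LYP-D3(BJ)/def2-SVP in the gas phase.

One choice remains, the reference state. For a dissolved species, the standard state of a free energy is a fixed reference concentration of that species. With harmonic modes, this reference gives a barrier of 28.0 kcal/mol above the reactant at its lowest located minimum, in free energy (harmonic, 1 M) at ωB97M-V/def2-TZVP//B3LYP-D3(BJ)/def2-SVP in the gas phase. With the low modes treated separately, it gives a barrier of 28.1 kcal/mol above the reactant at its lowest located minimum, in free energy (low modes after Grimme, 1 M) at ωB97M-V/def2-TZVP//B3LYP-D3(BJ)/def2-SVP in the gas phase.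

Where does the step lead?

The step has a reaction energy of 6.7 kcal/mol between the minima at the two ends of the path, in electronic energy at ωB97M-V/def2-TZVP//B3LYP-D3(BJ)/def2-SVP in the gas phase.

The path shows a reaction energy of 5.5 kcal/mol between the minima at the two ends of the path, in electronic energy at B3LYP-D3(BJ)/def2-SVP in the gas phase.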